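Read the drawing group by group: `CS[c:6]1o[cH:8][cH:5][cH:4]1.FC[CH:3]=[O:7]>>CS[C@:6]12O[C@H:8]([CH:5]=[CH:4]1)[C@@H:3](CF)[O:7]2`. On the five-membered ring, C6 carries the methylthio group and stands next to the ring oxygen. C8 stands on the other side of that oxygen and carries a hydrogen. On the aldehyde, C3 carries the fluoromethyl group and is doubly bonded to O7.

Two bonds must form: C8-C3 and C6-O7. C3-O7 drops to a single bond, C8-C5 drops to a single bond, and C4-C6 drops to a single bond, while C5-C4 rises to a double bond. The carbon with the sulfur on it thus ends up holding two oxygens. As drawn, from left to right, this step is a hetero-Diels-Alder reaction of a diene with a heterodienophile. The saddle point in the calculation is an exo one, with the reacting atoms in a ring of six atoms.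

That saddle point and the minima on both sides were optimised at B3LYP-D3(BJ)/def2-SVP, and every other level here is a single point on those structures. Before I plan anything around a barrier, I want to know how much of the number belongs to the level. How far does the barrier differ from one level to another? How high is it at each? Does the reaction energy keep its sign?

The setting, unless another is named: electronic energy, B3LYP-D3(BJ)/def2-SVP, the gas phase, with a barrier measured from the separated molecules. Take the basis set to begin with. From B3LYP-D3(BJ)/def2-SVP to B3LYP-D3(BJ)/def2-TZVP//B3LYP-D3(BJ)/def2-SVP the barrier, counted from the separated molecules, rises by 4.8 kcal/mol; both barriers are in electronic energy in the gas phase. The next level in line has a different functional and a different basis set. From B3LYP-D3(BJ)/def2-SVP to M06-2X/6-31G(d)//B3LYP-D3(BJ)/def2-SVP the barrier, counted from the separated molecules, moves by 0.7 kcal/mol: the two values count as about the same; both barriers are in electronic energy in the gas phase. A third level brings another functional again. From B3LYP-D3(BJ)/def2-SVP to PBE0-D3(BJ)/def2-TZVP//B3LYP-D3(BJ)/def2-SVP the barrier, counted from the separated molecules, moves by 0.4 kcal/mol: the two values count as about the same; both barriers are in electronic energy in the gas phase. For the last level in line, from B3LYP-D3(BJ)/def2-SVP to ωB97M-V/def2-TZVP//B3LYP-D3(BJ)/def2-SVP the barrier, counted from the separated molecules, rises by 3.5 kcal/mol; both barriers are in electronic energy in the gas phase.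

As for the climb to this saddle point itself, one set of structures, the saddle point and the minima on both sides as optimised at B3LYP-D3(BJ)/def2-SVP, gives a barrier in electronic energy above the separated molecules in the gas phase of 13.5 kcal/mol at B3LYP-D3(BJ)/def2-SVP, 18.3 kcal/mol at B3LYP-D3(BJ)/def2-TZVP, 14.2 kcal/mol at M06-2X/6-31G(d), 13.9 kcal/mol at PBE0-D3(BJ)/def2-TZVP and 17.0 kcal/mol at ωB97M-V/def2-TZVP.

Now the balance between the two sides of the drawing. The calculation starts from a 0.9 kcal/mol reaction energy between the separate, relaxed molecules of the two sides, in electronic energy at B3LYP-D3(BJ)/def2-SVP in the gas phase. Next in line stands a 6.7 kcal/mol reaction energy between the separate, relaxed molecules of the two sides, in electronic energy at B3LYP-D3(BJ)/def2-TZVP//B3LYP-D3(BJ)/def2-SVP in the gas phase. The same order of levels then brings a -6.5 kcal/mol reaction energy between the separate, relaxed molecules of the two sides, in electronic energy at M06-2X/6-31G(d)//B3LYP-D3(BJ)/def2-SVP in the gas phase and a -2.4 kcal/mol reaction energy between the separate, relaxed molecules of the two sides, in electronic energy at PBE0-D3(BJ)/def2-TZVP//B3LYP-D3(BJ)/def2-SVP in the gas phase. The row ends with a -2.8 kcal/mol reaction energy between the separate, relaxed molecules of the two sides, in electronic energy at ωB97M-V/def2-TZVP//B3LYP-D3(BJ)/def2-SVP in the gas phase.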